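Start with the two partners. In `[CH:8]#[N+:7][CH2-:1]` the nitrogen N7 stands between two carbons: C8, which has a triple bond to N7, and C1, a methylene end. N7 carries the formal plus charge and C1 the formal minus charge. Apart from N7, C8 and C1 carry hydrogen alone. `C1CO[CH:6]=[CH:5]C1` is a six-membered ring with one oxygen and one double bond. The double bond joins C6 and C5. C6 is bonded straight to the ring oxygen, and C5 has a ring methylene group as its neighbour. The whole change as drawn: `[CH:8]#[N+:7][CH2-:1].C1CO[CH:6]=[CH:5]C1>>C1CO[C@@H:6]2[CH:8]=[N:7][CH2:1][C@@H:5]2C1`.

Reading the labels across the arrow, C8-C6 forms and C1-C5 forms, and C6-C5 drops to a single bond. C8 ends up double-bonded to N7. The product has a new five-membered ring fused to the oxygen ring. The step drawn here, read from left to right, is a 1,3-dipolar cycloaddition of a nitrile ylide to an alkene.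

The saddle point and the minima on both sides were optimised at B3LYP-D3(BJ)/def2-SVP, in gas phase; every other level is a single point on those structures. How high is the barrier at each level? How far does the number shift from one level to another? Note for later: what follows is electronic energy at B3LYP-D3(BJ)/def2-SVP in the gas phase, with each barrier counted from the separated molecules, wherever nothing else is named.

The shifts come now, one level at a time. Start with the level whose name opens like the geometry's own: from B3LYP-D3(BJ)/def2-SVP to B3LYP/6-31G(d)//B3LYP-D3(BJ)/def2-SVP the barrier, counted from the separated molecules, rises by 4.7 kcal/mol; both barriers are in electronic energy in the gas phase. Stay on that basis set and take another functional: from B3LYP-D3(BJ)/def2-SVP to M06-2X/6-31G(d)//B3LYP-D3(BJ)/def2-SVP the barrier, counted from the separated molecules, moves by 0.1 kcal/mol: the two values count as about the same; both barriers are in electronic energy in the gas phase. Same functional, new basis set: from B3LYP-D3(BJ)/def2-SVP to M06-2X/def2-TZVP//B3LYP-D3(BJ)/def2-SVP the barrier, counted from the separated molecules, rises by 3.4 kcal/mol; both barriers are in electronic energy in the gas phase. Keep that basis set and take a third functional: from B3LYP-D3(BJ)/def2-SVP to PBE0-D3(BJ)/def2-TZVP//B3LYP-D3(BJ)/def2-SVP the barrier, counted from the separated molecules, moves by 0.2 kcal/mol: the two values count as about the same; both barriers are in electronic energy in the gas phase.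

Now the barriers themselves, in the same order. Level after level on the same structures (the saddle point and the minima on both sides, from B3LYP-D3(BJ)/def2-SVP), the barrier in electronic energy above the separated molecules in the gas phase reads 10.6 kcal/mol at B3LYP-D3(BJ)/def2-SVP, 15.3 kcal/mol at B3LYP/6-31G(d), 10.7 kcal/mol at M06-2X/6-31G(d), 14.0 kcal/mol at M06-2X/def2-TZVP and 10.8 kcal/mol at PBE0-D3(BJ)/def2-TZVP.

Then the other end of the path: where does the product side lie relative to the two partners? The geometry's own level comes out with a -64.2 kcal/mol reaction energy at B3LYP-D3(BJ)/def2-SVP in the gas phase, in electronic energy, between the separate, relaxed molecules of the two sides. Next in the row stand a -61.6 kcal/mol reaction energy at B3LYP/6-31G(d)//B3LYP-D3(BJ)/def2-SVP in the gas phase, in electronic energy, between the separate, relaxed molecules of the two sides and a -74.8 kcal/mol reaction energy at M06-2X/6-31G(d)//B3LYP-D3(BJ)/def2-SVP in the gas phase, in electronic energy, between the separate, relaxed molecules of the two sides. The row closes with a -67.2 kcal/mol reaction energy at M06-2X/def2-TZVP//B3LYP-D3(BJ)/def2-SVP in the gas phase, in electronic energy, between the separate, relaxed molecules of the two sides and a -70.7 kcal/mol reaction energy at PBE0-D3(BJ)/def2-TZVP//B3LYP-D3(BJ)/def2-SVP in the gas phase, in electronic energy, between the separate, relaxed molecules of the two sides.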